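A: The forecaster saw the structures, the bonds that change, the level and the medium. It saw no number of the calculation, and that includes every energy, distance and bond order. The step it had in front of it was this: `COC[C@@H:1]([C:6](C)=[O:2])[SiH:5](C)C>>COC/[CH:1]=[C:6](/C)[O:2][SiH:5](C)C`

B: What can anyone read off that drawing?

A: On the left, silicon sits on C1, which also carries a methoxymethyl group and a hydrogen. C1 is joined to the ketone carbon C6, and C6 bears a methyl group and the oxygen O2. Silicon itself bears two methyl groups and a hydrogen. On the right, silicon sits on O2. Si5-C1 breaks and Si5-O2 forms, C1-C6 rises to a double bond, and C6-O2 drops to a single bond. The step drawn here, read from left to right, is a 1,3-shift of a silyl group from carbon to oxygen.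

B: What did the forecaster make of the saddle point?

A: The forecaster pictured a cyclic arrangement with silicon bound to both C1 and O2. The forecaster reasoned that silicon would tolerate expanded coordination. The forecaster expected that arrangement to cost enthalpy.

B: And the position of the saddle point?

A: The forecaster judged the product to be clearly downhill. It reasoned that the transition state should be central, with both bonds substantially engaged. The forecaster expected a stretched silicon-carbon bond and a silicon-oxygen bond still longer than in the product. The forecaster judged the migration to be thermally accessible but not facile.

B: What does the calculation locate?

A: A saddle point with a single imaginary frequency of 387i cm-1. Of the stretching of the two forming and breaking bonds in the imaginary mode, Si5-C1 makes up 68%.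

B: Take the bond to carbon.

A: The calculation has an Si5-C1 distance of 1.92 Å at the reactant end of the path, and then an Si5-C1 distance of 2.29 Å at the transition state. The forecast of 2.25 Å for Si5-C1 was 0.04 Å too short, which counts as a hit.

B: And the bond to oxygen?

A: Here the optimised structures give an Si5-O2 distance of 1.69 Å at the product end of the path, and then an Si5-O2 distance of 1.96 Å at the transition state. The forecast of 1.95 Å for Si5-O2 was 0.01 Å too short, which counts as a hit.

B: What lies beyond the distances?

A: Charges are IAO charges and bond orders are Wiberg bond orders in the IAO basis, at B3LYP-D3(BJ)/def2-SVP. The two bonds on the silicon atom show an Si5-O2 bond order of 0.43 at the transition state and an Si5-C1 bond order of 0.38. Within the carbon-oxygen frame stand a C1-C6 bond order of 1.30 and a C6-O2 bond order of 1.39. Si5-O2 stands at 54% of its change in bond order, and Si5-C1 stands at 54% of its change in bond order. The calculation also yields a synchronicity of 1.00 at the transition state. The blind forecast that the transition state would be central holds: the saddle point is central. Along the path the bonds change in one stage.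

B: How do the charges on silicon and oxygen move?

A: Silicon carries 0.96 e on Si5 at the reactant end of the path and 1.04 e on Si5 at the transition state. Oxygen carries -0.43 e on O2 at the reactant end of the path and -0.50 e on O2 at the transition state.

B: That leaves the energies.

A: Barriers are counted from the reactant at its lowest located minimum; unless something else is named they are given in free energy (low modes after Grimme, 1 atm), in the gas phase, at ωB97M-V/def2-TZVP//B3LYP-D3(BJ)/def2-SVP. The balance of the step is a reaction energy in free energy (low modes after Grimme, 1 atm) between the separate, relaxed molecules of the two sides at ωB97M-V/def2-TZVP//B3LYP-D3(BJ)/def2-SVP in the gas phase that comes to -8.2 kcal/mol. To reach the saddle point, the step needs a barrier in free energy (low modes after Grimme, 1 atm) above the reactant at its lowest located minimum at ωB97M-V/def2-TZVP//B3LYP-D3(BJ)/def2-SVP in the gas phase that comes to 32.8 kcal/mol. The blind forecast of 29.0 kcal/mol for the barrier in free energy (low modes after Grimme, 1 atm) above the reactant at its lowest located minimum at ωB97M-V/def2-TZVP//B3LYP-D3(BJ)/def2-SVP in the gas phase was 3.8 kcal/mol too low.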